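`C#[C:2][C:4](C)(C)[N:6]=[C:9]=O`

Two unsaturated groups sit on one carbon in the reactant of this case: C4 carries an ethynyl group through C2 and an isocyanate group through N6, and its remaining two bonds go to methyl groups, as drawn in `C#[C:2][C:4](C)(C)[N:6]=[C:9]=O>>C#[C:2][C:9](=O)[N:6]=[C:4](C)C`. In this step, as in every member of its class, a carbon-carbon bond forms, a carbon-carbon bond breaks, a carbon-nitrogen single bond becomes a double bond and a carbon-nitrogen double bond becomes a single bond; the members are steps that start from one molecule, all from two public data sets and recomputed here. The sorting looks at the changing bonds and at which of them share an atom, at nothing beyond in the molecule; the members hold up to 10 non-hydrogen atoms. C2 is the inner alkyne carbon: it is bonded to C4 and triple-bonded to the terminal carbon, which holds the molecule's one alkyne hydrogen. C9 is the central carbon of the isocyanate group, double-bonded to N6 on one side and to oxygen on the other, and it bears no hydrogen. Read along the chain, C2, C4, N6 and C9 are connected in that sequence, so C2 and C9 are the two ends of a four-atom stretch, with C4 and N6 between them. The C4-C2 bond breaks and the C9-C2 bond forms, within one molecule, and at the saddle point these reacting atoms form a ring of four atoms. The C4-N6 bond rises to a double bond and the C9-N6 bond drops to a single bond. What is new in the product: C9 is now a carbonyl carbon bearing the ethynyl group and N6, and C4 is an imine carbon bearing two methyl groups. The two barriers are taken from the minimum at the reactant end of the path; one level serves throughout, B3LYP-D3(BJ)/def2-SVP in the gas phase, for geometries and harmonic frequencies too; in this class one molecule passes through the saddle point. Zero-point energy is what a molecule's vibrations keep at absolute zero; a barrier takes in its change from starting point to saddle point. With zero-point energy the barrier of this step reads 67.2 kcal/mol, in electronic energy 69.9 kcal/mol: they differ by the correction, -2.7 kcal/mol. 139 steps counted for the class: a median correction of -2.6 kcal/mol, four in five between -3.7 kcal/mol and -1.7 kcal/mol; this step's correction lies inside that range. For a further step of the class: its electronic barrier less 2.6 kcal/mol, margin 1.1 kcal/mol: enough in at least four of five counted steps. The rule's answer for this step is 67.3 kcal/mol, the calculated barrier 67.2 kcal/mol; they part by 0.1 kcal/mol: inside the margin.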